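`CC(C)C[CH:6]=[CH2:1].FC(F)(F)[C:7](=[O:5])[O:2][OH:4]>>CC(C)C[C@H:6]1[CH2:1][O:4]1.FC(F)(F)[C:7]([OH:5])=[O:2]`

`N#Cc1ccc([CH:6]=[CH2:1])cc1.FC(F)(F)[C:7](=[O:5])[O:2][OH:4]>>N#Cc1ccc([C@H:6]2[CH2:1][O:4]2)cc1.FC(F)(F)[C:7]([OH:5])=[O:2]`

The two reactions drawn here belong to one class: read from left to right, each is an epoxidation of an alkene by a peracid (the Prilezhaev reaction).

The one change between the two structures is the group on C6: the isobutyl member carries an isobutyl group there, joined through its methylene carbon, and the 4-cyanophenyl member carries a benzene ring joined directly to C6, with a cyano group at the para position of that ring. The varied group thus sits on a reacting atom: C6 is one of the two alkene carbons and gains a bond to oxygen. The other alkene carbon, C1, is a terminal methylene carbon in both members. The oxidant in both is trifluoroperacetic acid. Its carbon C7 bears a trifluoromethyl group, the carbonyl oxygen O5 and the peroxide oxygen O2; O2 is bonded to O4, and O4 carries H4.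

In both members, C1-O4 and C6-O4 form, and O4 passes from the peracid to the alkene. O4-O2 and O4-H4 break, and H4-O5 forms. C1-C6 drops to a single bond, O2-C7 rises to a double bond, and C7-O5 drops to a single bond. Each alkene becomes an epoxide, a three-membered ring of two carbons and one oxygen. The peracid becomes trifluoroacetic acid in both.

The energies at both levels rest on the geometries optimised at B3LYP-D3(BJ)/def2-SVP; electronic energy and the gas phase apply to every barrier here; the two barriers have the same kind of zero: the separated molecules; which barrier is the lower is said only for gaps over 1.0 kcal/mol.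

For the isobutyl member the barrier at B3LYP-D3(BJ)/def2-SVP is 5.2 kcal/mol, for the 4-cyanophenyl member it is 8.1 kcal/mol: the two lie 2.9 kcal/mol apart, and the isobutyl member has the lower barrier.

At B3LYP-D3(BJ)/def2-TZVP the barrier is 6.8 kcal/mol for the isobutyl member and 8.6 kcal/mol for the 4-cyanophenyl member: the two lie 1.8 kcal/mol apart, and the isobutyl member has the lower barrier.

The barriers move by +1.6 kcal/mol for the isobutyl member and by +0.5 kcal/mol for the 4-cyanophenyl member between B3LYP-D3(BJ)/def2-SVP and B3LYP-D3(BJ)/def2-TZVP; the gap, the 4-cyanophenyl member's barrier less the isobutyl member's, goes from +2.9 kcal/mol to +1.8 kcal/mol: a move of 1.1 kcal/mol.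

Over 551 counted pairs, made of 404 reactions of this class, barriers move by 1.8 kcal/mol in the median, gaps by 0.5 kcal/mol, each taken without its sign; in eight of ten pairs the gap moves by 1.0 kcal/mol at most; of the 390 pairs whose gap is called at B3LYP-D3(BJ)/def2-SVP, the order at B3LYP-D3(BJ)/def2-TZVP is the same in 355, the reverse in none and too close to call in 35; this pair is among those counted.

If a further pair of this class is in question, the gap at B3LYP-D3(BJ)/def2-TZVP is usually found within 1.0 kcal/mol of the gap at B3LYP-D3(BJ)/def2-SVP; a barrier by itself moves by 1.8 kcal/mol in the median, at least twice as far as a gap (0.5 kcal/mol); the 1.0 kcal/mol comes from the spread of the gaps' moves and says nothing of the error of either level.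

For this pair the gap's move is 1.1 kcal/mol: beyond the 1.0 kcal/mol that covers eight cases of ten; and the order stands: the lower barrier is the isobutyl member's at B3LYP-D3(BJ)/def2-SVP and at B3LYP-D3(BJ)/def2-TZVP.

How often such an estimate holds was counted on some computed cases of the class; for further cases it may hold less often.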